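`C[N+:2](C)([O-:9])[CH2:4]/[CH:3]=[CH:1]/C1CC1>>C[N:2](C)[O:9][C@@H:1](C1CC1)[CH:3]=[CH2:4]`

`C[N+:2](C)([O-:9])[CH2:4]/[CH:3]=[CH:1]/c1cccc(F)c1>>C[N:2](C)[O:9][C@@H:1](c1cccc(F)c1)[CH:3]=[CH2:4]`

The pair shown is made of two reactions of a single class: each time, from left to right as drawn, a [2,3]-Meisenheimer rearrangement of an allylic amine oxide.

The cyclopropyl member carries a cyclopropyl ring where the 3-fluorophenyl member carries a 3-fluorophenyl ring, and nothing else differs between the two structures. On the left-hand side of each reaction stands an amine oxide: the formally positive nitrogen N2 bears two methyl groups, the formally negative oxygen O9 and the methylene carbon C4. C4 begins a three-carbon chain that runs through C3 to C1, with a double bond between C3 and C1. On the right-hand side stands an uncharged molecule in which O9 links N2 to C1, and C4 is a methylene end of a terminal alkene. For both members, C1-O9 is the new bond on the right-hand side and C4-N2 is lost. C1-C3 drops to a single bond, and C3-C4 rises to a double bond. The varied ring stands directly on C1, an atom whose bonds change, on both sides. On the left-hand side, C1 is an alkene carbon bearing that ring; on the right-hand side, C1 is a stereocentre bearing that ring, O9 and the alkene. In the 3-fluorophenyl member, the fluorine stands on the ring at the meta position relative to the carbon bonded to C1.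

Only the kind of energy changes; level and medium stay B3LYP-D3(BJ)/def2-SVP and the gas phase; for both members the reaction energy is taken between the reactant and the product, each at its lowest located minimum, right-hand side less left-hand side; neither kind of energy has structures of its own: structures and harmonic frequencies are those of B3LYP-D3(BJ)/def2-SVP; lower means more negative or less positive, and a lower member is named only where the two differ by more than 1.0 kcal/mol; in the free energies the temperature is 298.15 K and each molecule is an ideal gas at 1 atm.

In electronic energy the cyclopropyl member shows a reaction energy of -14.2 kcal/mol, the 3-fluorophenyl member one of -12.6 kcal/mol, so that the cyclopropyl member lies 1.6 kcal/mol lower.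

In free energy the reaction energy of the cyclopropyl member is -15.9 kcal/mol and that of the 3-fluorophenyl member -14.6 kcal/mol; the two differ by 1.3 kcal/mol, with the cyclopropyl member the lower.

The 3-fluorophenyl member's reaction energy less the cyclopropyl member's equals the energy of an exchange on paper, in which the 3-fluorophenyl member's reaction runs forwards and the cyclopropyl member's backwards.

As the kind of energy changes, the cyclopropyl member's reaction energy shifts by -1.7 kcal/mol, the 3-fluorophenyl member's by -2.0 kcal/mol; the difference was +1.6 kcal/mol and becomes +1.3 kcal/mol: a change of 0.3 kcal/mol.

For this class the count runs over 128 pairs, which draw on 81 reactions: one reaction energy shifts by 1.8 kcal/mol and a pair's difference by 0.4 kcal/mol (median sizes); in eight pairs out of ten the difference changes by 0.8 kcal/mol at most; 81 pairs can be ranked in electronic energy, and in free energy the ranking is unchanged in 70, reversed in none and lost, as too close, in 11; this pair was itself counted for the class.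

If a further pair from the class is to be judged, take the difference in free energy to be its value in electronic energy: within 0.8 kcal/mol of that value eight times out of ten; in 70 of the 81 ranked pairs the lower member stays the same; single reaction energies are shifted at least twice as much, 1.8 kcal/mol against 0.4 kcal/mol in the median; the counts compare one setting with the other and give no verdict on the harmonic treatment.

This pair's own difference changes by 0.3 kcal/mol between the two settings, within the rule's 0.8 kcal/mol; in electronic energy as in free energy, the lower reaction energy belongs to the cyclopropyl member.

How often such an estimate holds was counted on some computed cases of the class; for further cases it may hold less often.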